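`[C@@H]1(CO)O[C@@H](c2[c:11]([c:1](-[c:8]3[n:12](nc[c:4]3-[c:9]3ccc([OH:3])cc3)[CH2:10]CO)[cH:13]cc2[OH:5])O)[C@H]([OH:2])[C@H]([C@H]1O)[OH:6]`
`c1cc(-c2[cH:19][c:16]([n:21]([CH2:15]C(N/N=C/c3ccc(cc3)N(C)C)=O)c2-c2ccccc2)-[c:17]2[cH:14]ccc[c:23]2[OH:18])ccc1`

Start with the bond that turns: C8-C1 in the first drawing, which joins a pyrazole ring to a benzene ring, and C16-C17 in the second, which joins a pyrrole ring to a benzene ring. The first is molecule A: `[C@@H]1(CO)O[C@@H](c2[c:11]([c:1](-[c:8]3[n:12](nc[c:4]3-[c:9]3ccc([OH:3])cc3)[CH2:10]CO)[cH:13]cc2[OH:5])O)[C@H]([OH:2])[C@H]([C@H]1O)[OH:6]`. The second is molecule B: `c1cc(-c2[cH:19][c:16]([n:21]([CH2:15]C(N/N=C/c3ccc(cc3)N(C)C)=O)c2-c2ccccc2)-[c:17]2[cH:14]ccc[c:23]2[OH:18])ccc1`. Each shows a rotation about the bond linking two aromatic rings, by way of the flat form. Where do the numbers come from? The neural network potential OrbMol v2 produced both energies and geometries.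

What stands beside each axis? Of the four atoms beside the axis of molecule A, N12 bears a methylene carbon, C4 bears an aryl ring, C11 bears a hydroxy group and C13 bears a hydrogen. Of the four atoms beside the axis of molecule B, N21 bears a methylene carbon, C19 bears a hydrogen, C23 bears a hydroxy group and C14 bears a hydrogen. Lay the drawings together, and you find the same plan at both axes: each ring nitrogen carries a side chain, and each benzene ring holds a hydroxy group at the axis. They part at C4 and C19, where a hydroxyphenyl ring stands against a hydrogen atom. Does the contrast stop there? The molecules differ in more than the groups beside the axis. Molecule A carries a hydroxyethyl chain on N12 and a sugar ring on its benzene ring. Molecule B carries a hydrazone chain on N21, ending in a dimethylaminophenyl ring, and has phenyl rings on the far side of its pyrrole.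

Now turn the axis of the first drawing. In the flat form of molecule A N12 lines up with C13, and C4 with C11. In the starting form the angle between the two ring planes of molecule A is about 60°, at the top of the barrier 5°, in the final form about 60°. How much does that turn cost you? Gas-phase electronic energy is meant, measured from the first minimum. The calculation yields a barrier of 19.4 kcal/mol for molecule A. Each barrier comes from one starting conformer only. Where N12 of molecule A passes C13, H10···H13 closes to 1.83 Å at the top of the barrier. What else moves? A turn about C4-C9 of molecule A comes with the motion. What do the hydroxy hydrogens of the sugar ring do? At the top of the barrier the distance H6···O3 of molecule A comes to 3.6 Å; it is 2.1 Å in the starting form and 8.4 Å in the final form. H2···O5 of molecule A reads 3.3 Å at the top of the barrier, against 2.2 Å in the starting form and 2.1 Å in the final form. Where does the step finish? The step of molecule A ends 2.0 kcal/mol above its start.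

Turn to the second drawing. Going through the plane brings N21 of molecule B past C14 and C19 past C23. The twist about C16-C17 of molecule B moves from about 55° through 3° at the top of the barrier to about 70°. Here you meet a climb of 8.0 kcal/mol to the saddle point for molecule B. Where N21 of molecule B passes C14, H15···H14 closes to 1.87 Å at the top of the barrier. Where C19 of molecule B passes C23, the nearest approach is H19···O18 at 2.11 Å. What does the axis bond itself do? In the starting form C16-C17 of molecule B is 1.47 Å, at the top of the barrier 1.48 Å, in the final form 1.48 Å. And the angle at C17? The angle C16-C17-C23 of molecule B reads 121° at the top of the barrier, against 122° in the starting form and 120° in the final form. Where does this step finish? End minus start of molecule B is 0.2 kcal/mol, too little to call one the lower.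

What was the source fitted to? The potential imitates ωB97M-V/def2-TZVPD. How many saddle points enter here? A single way over the top was found for each molecule, and others may exist. How do the two barriers compare? The barrier of molecule A is 11.4 kcal/mol higher than that of molecule B.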